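Across `[CH:9]#[N+:6][S-:3].CO[C:4]#[CH:5]>>CO[c:4]1[cH:9][n:6][s:3][cH:5]1`, two bonds have to be made, C9-C4 and S3-C5, and none has to be broken outright. C9-N6 and C4-C5 remain in place as links between the same atoms: each is drawn as a triple bond on the left and as a ring bond on the right.

What does the chain bring to these bonds? `[CH:9]#[N+:6][S-:3]` is a row of three heavy atoms, C9, N6 and S3, with C9 joined to N6 by the triple bond and N6 joined to S3. C9 carries one hydrogen, N6 bears a formal positive charge and S3 a formal negative charge. The two new bonds sit at the ends of the row, at C9 and S3, and N6 in the middle takes no new partner.

What does the other molecule bring? `[CH:5]#[C:4]OC` has two carbons joined by the triple bond C4-C5. C4 carries the methoxy group, through its oxygen, and C5 carries one hydrogen, so the two ends of this triple bond differ.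

Which end meets which? The labels settle it: C9 pairs with C4, the carbon with the methoxy group, and S3 pairs with C5, the carbon with the hydrogen. The methoxy group takes no part in the bond changes and is carried along on C4.

What stands at the end? Walking round `CO[c:4]1[cH:9][n:6][s:3][cH:5]1` from C4 leads to C9, N6, S3, C5 and back to C4. The drawn product therefore holds a five-membered ring of three carbons, one nitrogen and one sulfur. Its methoxy group stands on C4, between C9 and C5, each of which keeps its hydrogen. N6 and S3 stay joined to each other, and the drawn product shows neither with a formal charge.

How high is the one saddle point between the two sides of this step?

Energies are electronic, at B3LYP-D3(BJ)/def2-SVP; the barrier is counted from the complex of the two partners; each number in a solvent rests on single points at the gas-phase geometries and is set against the gas phase; 0.5 kcal/mol or less counts as about the same. The calculation finds a barrier of 12.2 kcal/mol in the gas phase.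

For acetonitrile, the conductor-like model raises the barrier by 1.9 kcal/mol; SMD raises it by 0.5 kcal/mol: the second counts as about the same as in the gas phase. For toluene, the conductor-like model raises the barrier by 1.0 kcal/mol; SMD leaves it unchanged to the tenth of a kcal/mol: the second counts as about the same as in the gas phase. Acetonitrile leaves the barrier 0.9 kcal/mol above where toluene leaves it, both in the conductor-like model.

Charges are IAO charges. The labelled atoms, as drawn, are C9, N6 and S3 of the chain and C4 and C5 of the other molecule; C9-C4 and S3-C5 form at them, and C9-N6 and C4-C5 are the bonds whose drawn order changes. Signs aside, the labelled atoms bear about as much charge at the transition state as at the reactant end of the path. Take 100 steps computed alike whose labelled atoms bear about as much charge, signs aside, at the transition state: acetonitrile in the conductor-like model lowers the barrier in 48 of them, leaves it about the same in 35 and raises it in 17; this step is among the 17 with the higher barrier; in SMD acetonitrile leaves this step's barrier about the same.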